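I begin with the drawing alone: `[F:8][C:7][F:3].Fc1ccc([C:9]#[C:4]c2ccccc2)cc1>>Fc1ccc([C:9]2=[C:4](c3ccccc3)[C@@:7]2([F:8])[F:3])cc1`. The forecaster thought of C7 at once, a carbene carbon with two fluorines that should make it a tame partner. It reasoned that the fluorines would feed its empty orbital and pull on its lone pair.

Now I fix what the drawing says. The step drawn here, read from left to right, is an addition of a singlet carbene to an alkyne (a cyclopropene forms). Partner A is `[F:8][C:7][F:3]`, which bears F3, C7 and F8, and partner B is `Fc1ccc([C:9]#[C:4]c2ccccc2)cc1`, which bears C4 and C9. C7 carries F3 and F8. C9 bears the ring with the para fluorine. C4 bears the plain phenyl ring. Two bonds form, C7-C9 and C7-C4. The triple bond between C9 and C4 stands as a double bond in the product. The product holds a three-membered ring. That much I can read without any calculation.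

How high is the barrier? I follow the forecaster's reasoning. The forecaster judged that an alkyne would be a poor partner for this carbene. It argued that the pi bond of the alkyne would be held tightly. The two aryl groups should help by raising the pi orbital and polarizing it. The forecaster concluded that these effects would balance at a definite figure for the barrier.

What should the transition state look like? The forecaster pictured an approach in which the empty orbital of C7 would lean to one alkyne carbon. The lone pair of C7 would point at the other. So the two forming bonds should be unequal at the transition state. The forecaster reasoned that C4 would be slightly richer in electrons than C9. It thought that the fluorine on the ring of C9 would withdraw electrons. It also reasoned that attack at C4 would leave positive character on C9, where the para fluorine could give some back. The forecaster concluded that C7-C4 would be the shorter forming bond and C7-C9 the longer one. It argued that a strongly exothermic step with long forming bonds would have an early transition state.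

That is the whole forecast. I turn to the calculation and take one item at a time.

Energies come up now, and they need a convention. Barriers are counted from the separated molecules; unless something else is named they are given in electronic energy, in the gas phase, at M06-2X/def2-TZVP//B3LYP-D3(BJ)/def2-SVP. The path has a single stage. I settle the two ends of the step with a reaction energy in electronic energy between the separate, relaxed molecules of the two sides at M06-2X/def2-TZVP//B3LYP-D3(BJ)/def2-SVP in the gas phase that comes to -54.5 kcal/mol. Now the climb itself. The calculation arrives at a barrier of 5.2 kcal/mol in electronic energy above the separated molecules at M06-2X/def2-TZVP//B3LYP-D3(BJ)/def2-SVP in the gas phase. The blind forecast of 12.0 kcal/mol for the barrier in electronic energy above the separated molecules at M06-2X/def2-TZVP//B3LYP-D3(BJ)/def2-SVP in the gas phase was 6.8 kcal/mol too high.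

Next I go to the geometry. I take C7-C9 now. The optimised structure has a C7-C9 distance of 2.10 Å at the transition state. The forecast of 2.45 Å for C7-C9 was 0.35 Å too long. I move to the other forming bond. The same structure has a C7-C4 distance of 2.53 Å. The forecast of 2.20 Å for C7-C4 was 0.33 Å too short. For comparison I write down a C7-C9 distance of 1.45 Å at the product end of the path and a C7-C4 distance of 1.45 Å.

Distorting the partners has a price, so I look at that next. The electronic distortion energy of partner B at B3LYP-D3(BJ)/def2-SVP in the gas phase, 7.0 kcal/mol, is larger than that of partner A, 0.6 kcal/mol. Against that stands an electronic interaction energy of -7.1 kcal/mol between the two distorted partners at the transition state at B3LYP-D3(BJ)/def2-SVP in the gas phase.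

How far have the bonds come? By bond order is meant the Wiberg bond order in the IAO basis, by charge the IAO charge, at B3LYP-D3(BJ)/def2-SVP. For the forming bonds I read a C7-C9 bond order of 0.32 at the transition state and a C7-C4 bond order of 0.21. The triple bond of the drawing shows a C9-C4 bond order of 2.36. On C7 I read an F8-C7 bond order of 1.07 and a C7-F3 bond order of 1.07. C7-C9 stands at 31% of its change in bond order. C7-C4 stands at 20% of its change in bond order. On average the two forming bonds stand at 25% of their change in bond order. As to the place of the saddle point on the path, the blind forecast that the transition state would be early holds: the saddle point is early.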